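What did the forecaster have in hand? The drawn reactant `[CH3:6][C:5]1=[CH:8][CH2:9]OC1`, the two products `[CH2:6]=[C:5]1[CH:8]=[CH:9]OC1` and `[H][H]`, the atom labels and the bonds that change. What it did not have was any energy, any length, any bond order. The drawn structures say this: H9 sits on C9, the ring carbon next to the oxygen, and H6 sits on the methyl carbon C6. C9-H9 breaks, C6-H6 breaks, and H6-H9 forms. C5-C8 drops to a single bond, while C6-C5 rises to a double bond and C8-C9 rises to a double bond. The reacting atoms form a ring of six atoms at the transition state.

From that alone, what could be argued? The forecaster reasoned that the loss of hydrogen would cost energy, since the product diene would bring no special reward for the step. It concluded that the transition state should therefore lie toward the product side. The forecaster argued that the new bond between the two hydrogens would form only once both bonds from carbon to hydrogen were far along in breaking, and that this should carry a large intrinsic penalty. It expected the cost of the reaction to add to that penalty. For the geometry, the forecaster inferred that both breaking bonds should be strongly stretched. It thought that the oxygen next to C9 would ease the breaking of C9-H9, so that this bond should be the somewhat longer of the two.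

Now the questions, one at a time. Where do the two breaking bonds start? The optimised minimum has C6-H6 at 1.10 Å at the reactant end of the path and C9-H9 at 1.11 Å. How long is the methyl bond at the saddle point? There the structure shows C6-H6 at 1.44 Å at the transition state. On this bond, the forecast of 1.50 Å for C6-H6 is 0.06 Å longer than the calculated value and counts as a hit. And the bond at the carbon beside the oxygen? In the same structure one finds C9-H9 at 1.58 Å. The forecast of 1.55 Å for C9-H9 is 0.03 Å shorter than the calculated value and counts as a hit. The hydrogen pair has to be known as well: the saddle point has H6-H9 at 1.13 Å, and the free molecule ends with H6-H9 at 0.76 Å at the product end of the path.

Lengths alone do not tell how far each bond has come, and for that a convention is needed: charges are IAO charges and bond orders are Wiberg bond orders in the IAO basis, at B3LYP-D3(BJ)/def2-SVP. By that measure, C6-H6 stands at 45% of its change in bond order at the transition state, and C9-H9 stands at 54% of its change in bond order. For the new bond, H6-H9 stands at 39% of its change in bond order. Over all three, on average the three forming and breaking bonds stand at 46% of their change in bond order. As to where the saddle point lies on the way, the blind forecast that the transition state would be late does not hold: this is a central transition state.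

Is this one event or several? In the calculation, along the path the bonds change in one stage, with a synchronicity of 0.91 at the transition state. What moves at the top? The vibrational analysis yields a single imaginary frequency of 1782i cm-1, and H6-H9 makes up 59% of the stretching of the three forming and breaking bonds in the imaginary mode.

What remains is the energy, and an energy means nothing until its convention is fixed: barriers are counted from the minimum at the reactant end of the path; unless something else is named they are given in electronic energy, in the gas phase, at M06-2X/def2-TZVP//B3LYP-D3(BJ)/def2-SVP. What does the step cost from end to end? The computed answer is a reaction energy in electronic energy between the minima at the two ends of the path at M06-2X/def2-TZVP//B3LYP-D3(BJ)/def2-SVP in the gas phase that comes to 30.0 kcal/mol. How high is the top, and does the answer depend on the functional? One other single-point level yields a barrier in electronic energy above the minimum at the reactant end of the path at ωB97M-V/def2-TZVP//B3LYP-D3(BJ)/def2-SVP in the gas phase that comes to 91.0 kcal/mol. The level that matters for the comparison has a barrier in electronic energy above the minimum at the reactant end of the path at M06-2X/def2-TZVP//B3LYP-D3(BJ)/def2-SVP in the gas phase that comes to 91.6 kcal/mol. Against that number, the blind forecast of 68.0 kcal/mol for the barrier in electronic energy above the minimum at the reactant end of the path at M06-2X/def2-TZVP//B3LYP-D3(BJ)/def2-SVP in the gas phase lies 23.6 kcal/mol under the calculated value.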